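`C/[N+:7]([O-:2])=[CH:9]/C1CC1.CN(C)[C:3]#[N:8]`

The two partners can be read straight from the drawing. In the nitrone, N7 carries a methyl group and O2, with the formal positive charge on N7 and the formal negative charge on O2. C9, joined to N7 by a double bond, carries one hydrogen and a cyclopropyl group. In the other partner, C3 stands next to a dimethylamino group and is joined by a triple bond to N8, the terminal atom of the cyano group. The reaction as drawn is `C/[N+:7]([O-:2])=[CH:9]/C1CC1.CN(C)[C:3]#[N:8]>>CN(C)[C:3]1=[N:8][C@H:9](C2CC2)[N:7](C)[O:2]1`. The step drawn here, read from left to right, is a 1,3-dipolar cycloaddition of a nitrone to a cyano group.

Two bonds form, C9-N8 and O2-C3. O2 thus joins the carbon that bears the dimethylamino group, and N8 joins the carbon that bears the cyclopropyl group. C9-N7, double as drawn, drops to a single bond, and N8-C3, a triple bond as drawn, stands as a double bond in the product. The product holds a five-membered ring. That ring takes C9, N7 and O2 from the nitrone and C3 and N8 from the cyano group. What the drawing leaves open is how the path runs between these structures.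

For the energies, here the level is B3LYP-D3(BJ)/def2-SVP in the gas phase, energies are told in electronic energy and a barrier is measured from the complex of the two partners, save where something else is named. For the bonds, bond orders are Wiberg bond orders in the IAO basis. The pairs to watch are C9 with N8 and O2 with C3. 2% into the stretch of the path in which the bonds change, the electronic energy at B3LYP-D3(BJ)/def2-SVP in the gas phase stands at 8.0 kcal/mol above the complex of the two partners; C9-N8 is 2.59 Å long (bond order 0.04), O2-C3 is 2.49 Å long (0.07).

Where does the transition state lie on the stretch in which the bonds change? 51% of the stretch of the path in which the bonds change lies before the transition state. The calculation gives this transition state an 18.6 kcal/mol barrier at B3LYP-D3(BJ)/def2-SVP in the gas phase, in electronic energy, above the complex of the two partners. Beside it stands a 19.3 kcal/mol barrier at ωB97M-V/def2-TZVP//B3LYP-D3(BJ)/def2-SVP in the gas phase, in electronic energy, above the complex of the two partners.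

How far have the two forming bonds come at that point, in bond order? The two forming bonds have made 35% of their change in bond order at the transition state, on average: by that measure (under 40% early, over 60% late) it is early; where it lies on the way, in per cent of the stretch, is another measure. And which of the two, C9-N8 or O2-C3, has come further there? O2-C3 and C9-N8 are about equally far along at the transition state. Do these two bonds change together along the path, or one after the other? Along the path C9-N8 and O2-C3 change together. Along the path the bonds change in one stage.

The next look goes to C9-N8 and O2-C3. 76% into the stretch of the path in which the bonds change, the electronic energy at B3LYP-D3(BJ)/def2-SVP in the gas phase stands at 5.9 kcal/mol above the complex of the two partners; C9-N8 is 1.74 Å long (bond order 0.75), O2-C3 is 1.69 Å long (0.69). The point at 76% of that stretch is not the path's end: its energy stands 27.8 kcal/mol above the minimum at the product end of the path. The step as a whole has a -21.9 kcal/mol reaction energy at B3LYP-D3(BJ)/def2-SVP in the gas phase, in electronic energy, between the minima at the two ends of the path.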